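Which groups sit on or next to the reacting atoms? The reaction as drawn is `CC(=O)/[CH:5]=[N+:2](/C)[O-:6].O=C(C(F)(F)F)[CH:1]=[CH2:8]>>CC(=O)[C@@H:5]1[N:2](C)[O:6][C@H:1](C(=O)C(F)(F)F)[CH2:8]1`.

As drawn, from left to right, this step is a 1,3-dipolar cycloaddition of a nitrone to an alkene.

On the nitrone, C5 carries one hydrogen and an acetyl group and is double-bonded to N2. N2 carries a methyl group and a formal positive charge. O6, bonded to N2 alone, carries a formal negative charge. On the alkene, C1 carries one hydrogen and a trifluoroacetyl group, a carbonyl with a trifluoromethyl group on its carbon. C8, double-bonded to C1, is the methylene end.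

What stands on the product side? One neutral molecule, a ring of five atoms, which runs C5, N2, O6, C1, C8 and closes back on C5.

Which bonds are new, and which are gone? Two bonds form: C5-C8 joins the carbon bearing the acetyl group to the methylene end, and O6-C1 joins the oxygen of the nitrone to the carbon bearing the trifluoroacetyl group. C5-N2 drops to a single bond, and C8-C1 drops to a single bond. The formal charges on N2 and O6 are gone.

What sits at the ring atoms on the product side? C5 and C1 are stereocentres as drawn, each with one hydrogen and its carbonyl group outside the ring, and the methylene carbon C8 links them. N2 has the methyl group as its one substituent outside the ring.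

One set of geometries, optimised at B3LYP-D3(BJ)/def2-SVP, serves both levels; the comparison is of electronic energies in the gas phase; reaction energies are differences between the separate, relaxed molecules of the two sides.

The reaction energy of this step is -25.3 kcal/mol at B3LYP-D3(BJ)/def2-SVP, -16.8 kcal/mol at B3LYP-D3(BJ)/def2-TZVP; the shift is +8.5 kcal/mol.

Over 482 counted steps of this class, shifts run from +6.2 kcal/mol to +8.4 kcal/mol in eight cases of ten, with a median of +7.3 kcal/mol; among those counted, this step lies over that span.

As to a further step of the class, the class's rule gives that step's reaction energy at B3LYP-D3(BJ)/def2-TZVP as the one at B3LYP-D3(BJ)/def2-SVP plus 7.3 kcal/mol, allowing 1.1 kcal/mol, as far as that span reaches from the median; such a margin covers the move from one level to the other and says nothing of the error left at the second.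

On this step: -25.3 kcal/mol plus 7.3 kcal/mol gives -18.0 kcal/mol, against -16.8 kcal/mol at B3LYP-D3(BJ)/def2-TZVP, a gap of 1.2 kcal/mol, outside the margin. For steps of this kind the more reliable ωB97M-V/def2-TZVP puts the reaction energy about 12 kcal/mol lower than B3LYP-D3(BJ)/def2-TZVP does, which would make it about -29 kcal/mol for this step.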